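The forecaster's first thought started from this drawing: `C[CH:7]1O[C:1]1(O)[CH3:9].C[CH:2]=[CH2:3]>>C[CH:2]([CH3:3])[CH:7](C)O[C:1](O)=[CH2:9]`. Partner A is `C[CH:7]1O[C:1]1([CH3:9])O`, which bears C1, C7, H9 and C9, and partner B is `[CH2:3]=[CH:2]C`, which bears C2 and C3. Partner A is a three-membered ring of C1, C7 and one oxygen. C7 carries a methyl group, and C1 carries a hydroxyl group and the methyl carbon C9, which holds H9. Partner B has a methyl group on C2 and a methylene end at C3. Reading across the arrow, C3-H9 and C7-C2 form, while C9-H9 and C7-C1 break. C1-C9 rises to a double bond and C2-C3 drops to a single bond. The ring oxygen stays on C7 and C1, so the product is an open chain with both oxygens still on C1.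

The forecaster reasoned that all of this was one concerted group transfer through six centres. It pictured an ene reaction with the pi bond of the ene replaced by a sigma bond. The forecaster argued that a full carbon-carbon bond had to break in this one event, which would make the step costly. It expected the opening of the small ring to pull the barrier down. It also expected the two oxygens on C1 to help the new double bond to C9. Against that, the forecaster thought a hydrogen on a plain methyl group would come away with no activation. It judged that the new bond at the more substituted carbon C2 would pay a price beside the methyl group on C7. The forecaster concluded that these opposing pulls would leave a barrier it could put one figure on.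

For the shape of the saddle point, the forecaster reasoned that a reaction giving out energy would lean toward the reactant side. It reasoned that the weak ring bond would already be stretched while the hydrogen was about midway. The forecaster concluded that the transition state would be central. It pictured C7-C1 stretched past its ring length and still unbroken, and it pictured H9 shared between its two carbons.

Anyone planning around this step has three questions: what it pays, how high the climb is, and where the atoms stand at the top. In the calculation, the path has a single stage. Unless something else is named, an energy here is an electronic energy at ωB97M-V/def2-TZVP on geometries from B3LYP-D3(BJ)/def2-SVP in the gas phase, and a barrier is counted from the complex of the two partners. Over the whole step the calculation gives a -19.9 kcal/mol reaction energy in electronic energy between the minima at the two ends of the path at ωB97M-V/def2-TZVP//B3LYP-D3(BJ)/def2-SVP in the gas phase. For the climb, the barrier in electronic energy above the complex of the two partners in the gas phase, always with the saddle point and the minima on both sides as optimised at B3LYP-D3(BJ)/def2-SVP, comes to 64.5 kcal/mol at B3LYP-D3(BJ)/def2-SVP, 70.5 kcal/mol at M06-2X/def2-TZVP and 72.3 kcal/mol at ωB97M-V/def2-TZVP. The blind forecast of 42.0 kcal/mol for the barrier in electronic energy above the complex of the two partners at ωB97M-V/def2-TZVP//B3LYP-D3(BJ)/def2-SVP in the gas phase lies 30.3 kcal/mol under the calculated value.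

What is the climb spent on? As for the cost of reshaping the partners, the electronic distortion energy of partner B at B3LYP-D3(BJ)/def2-SVP in the gas phase, 18.7 kcal/mol, is smaller than that of partner A, 65.6 kcal/mol. Set against that cost stands an electronic interaction energy of -24.7 kcal/mol between the two distorted partners at the transition state at B3LYP-D3(BJ)/def2-SVP in the gas phase.

Now the atoms at the top, with the hydrogen taken up to begin with. On the side that gives it away, the path runs from C9-H9 at 1.10 Å at the reactant end of the path to C9-H9 at 1.45 Å at the transition state. On the side that receives it, the optimised structure has C3-H9 at 1.34 Å, on the way to C3-H9 at 1.10 Å at the product end of the path. The blind forecast of 1.45 Å for C3-H9 at the transition state is 0.11 Å longer than the calculated value. The ring bond goes from C7-C1 at 1.47 Å at the reactant end of the path to C7-C1 at 1.83 Å at the transition state. The forecast of 2.15 Å for C7-C1 is 0.32 Å longer than the calculated value. The new carbon-carbon bond stands with C7-C2 at 2.28 Å, and the path takes it to C7-C2 at 1.55 Å at the product end of the path.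

Lengths are one ruler and bond orders are another. Charges are IAO charges and bond orders are Wiberg bond orders in the IAO basis, at B3LYP-D3(BJ)/def2-SVP. The two bonds to the moving hydrogen show a C3-H9 bond order of 0.51 at the transition state and a C9-H9 bond order of 0.41. The carbon-carbon pair that forms and breaks shows a C7-C2 bond order of 0.39 and a C7-C1 bond order of 0.47. The remaining pair carries a C1-C9 bond order of 1.29 and a C2-C3 bond order of 1.36. On the frontier orbitals, the gap from the HOMO of partner A to the LUMO of partner B at B3LYP-D3(BJ)/def2-SVP, 7.6 eV, is smaller than the gap from the HOMO of partner B to the LUMO of partner A at B3LYP-D3(BJ)/def2-SVP, 8.5 eV. Between the two molecules, partner A has given up 0.06 e of charge at the transition state, and partner B has taken up 0.06 e of charge at the transition state.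

How far have the bonds come at the top? C9-H9 and C3-H9 are about equally far along at the transition state. For the heavy atoms, C7-C2 stands at 40% of its change in bond order at the transition state, and C7-C1 stands at 51% of its change in bond order. The four forming and breaking bonds have made 50% of their change in bond order on average. The blind forecast that the transition state would be central holds: the transition state is central.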